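Question: in `[H]/N=[CH:7]/[N:4](N)[CH:2]=O>>O=[CH2:2].N=[C:7]=[N:4]N`, at which of the three places, reactant end, transition state or product end of the path, is the hydrogen on the imine carbon most negative?

Answer. The reactant `[H]/N=[CH:7]/[N:4](N)[CH:2]=O` is drawn with one central nitrogen that bears an amino group, a formyl group and an imine carbon with its hydrogen. The products are `O=[CH2:2]`, formaldehyde, and `N=[C:7]=[N:4]N`, a cumulated chain of nitrogen, carbon and nitrogen with the amino group at its end. C2-H7 forms, while C7-H7 and N4-C2 break. For the two products, the product end of the path is one complex in which the product molecules lie side by side.

The IAO charges on the named atoms, at B3LYP-D3(BJ)/def2-SVP, in e, each at the reactant end of the path, at the transition state and at the product end: H7 0.12, 0.01, 0.13; C7 0.11, 0.31, 0.28; N4 -0.04, -0.09, -0.19; C2 0.29, 0.18, 0.15.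

H7 is the hydrogen drawn on the imine carbon of the reactant and on the carbonyl carbon of formaldehyde, and of the three places it is at the transition state that H7 is most negative: by 0.11 e against the reactant end of the path, by 0.12 e against the product end. C2 is the formyl carbon, joined to its oxygen on both sides of the drawing, and among the named atoms H7 and C2 have become more negative on the way to the transition state, by 0.11 e and 0.11 e, more than any other. C7 is the imine carbon, set between two nitrogen atoms throughout, and on the way to the transition state C7 has become more positive by 0.20 e: the largest such shift among the named atoms.

Again reactant end, transition state, product end of the path: the Wiberg orders (IAO basis, at B3LYP-D3(BJ)/def2-SVP) of the bonds that change: C2-H7 0.00, 0.60, 0.90; C7-H7 0.92, 0.21, 0.00; N4-C2 1.15, 0.71, 0.00; N4-C7 1.11, 1.46, 1.95.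

The reacting atoms H7, C7, N4 and C2 form a ring of four atoms at the transition state, and at the transition state C7-H7, which breaks, has gone through 77% of its change in bond order, the most among the bonds that form or break, and N4-C2, which breaks, through 39%, the least.

Added up over the changing bonds that end at one atom, the Wiberg orders at the reactant end of the path, at the transition state and at the product end come to: H7 (C2-H7 and C7-H7): 0.92, 0.81, 0.90, at the transition state neither lowest nor highest by as much as 0.10; C2 (C2-H7 and N4-C2): 1.15, 1.31, 0.90, highest at the transition state; C7 (C7-H7 and N4-C7): 2.03, 1.67, 1.95, lowest at the transition state.

Lowest at the transition state, by 0.10 or more against both ends, in 95, neither lowest nor highest by that much in 5, highest in 0: that is how the sum of the orders of an atom's changing bonds stands in every 100 named atoms, in the steps computed for this set as this one was, that have two or more such bonds and are more negative at the transition state than at either end of the path; H7 is among the 5 in which it is neither.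

For the passage of H7 across this ring of four atoms the calculation gives a barrier in electronic energy above the minimum at the reactant end of the path at ωB97M-V/def2-TZVP//B3LYP-D3(BJ)/def2-SVP in the gas phase that comes to 84.7 kcal/mol.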